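Bonds to make in `C[c:4]1o[c:6](C)[cH:2][cH:5]1.COC[C:8](C)=[S:9]>>COC[C@@:8]1(C)[C@@:4]2(C)O[C@:6](C)([CH:2]=[CH:5]2)[S:9]1`: C4-C8 forms and C6-S9 forms, so two new bonds join the two molecules. Nothing is cut outright, but the drawing also moves some double bonds. C8-S9 drops to a single bond. C4-C5 and C2-C6 each drop to a single bond, and C5-C2 rises to a double bond. C4 and C6 each carry a methyl group and stay bonded to the ring oxygen, which ends up as a bridge between them. C8 carries a methyl and a methoxymethyl group and stays bonded to S9, so the product links C4 and C6 through C8 and S9 as well.

The step drawn here, read from left to right, is a hetero-Diels-Alder reaction of a diene with a thiocarbonyl compound.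

The saddle point and the minima on both sides were optimised at B3LYP-D3(BJ)/def2-SVP in gas phase. At the saddle point the reacting atoms form a ring of six atoms, and the shape is exo, with methoxymethyl as the reference group. The other two levels here are single points on those geometries.

Open questions for later me: how high is the barrier at the level of the geometry? What do the other two levels give for this one saddle point? How far does each sit from the geometry's own level? And what is the reaction energy at each level?

One convention for these notes: unless the sentence names something else, read every energy as electronic energy at B3LYP-D3(BJ)/def2-SVP in the gas phase and every barrier as measured from the separated molecules. The starting value for the climb is a 7.6 kcal/mol barrier at B3LYP-D3(BJ)/def2-SVP in the gas phase, in electronic energy, above the separated molecules. Swapping the basis set gives an 8.3 kcal/mol barrier at B3LYP-D3(BJ)/6-31G(d)//B3LYP-D3(BJ)/def2-SVP in the gas phase, in electronic energy, above the separated molecules. A different functional with a different basis set gives an 11.9 kcal/mol barrier at ωB97M-V/def2-TZVP//B3LYP-D3(BJ)/def2-SVP in the gas phase, in electronic energy, above the separated molecules.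

Now the far end of the step. Forming `COC[C@]1(C)S[C@@]2(C)C=C[C@]1(C)O2` carries a -10.3 kcal/mol reaction energy at B3LYP-D3(BJ)/def2-SVP in the gas phase, in electronic energy, between the separate, relaxed molecules of the two sides. The swapped basis set gives a -10.0 kcal/mol reaction energy at B3LYP-D3(BJ)/6-31G(d)//B3LYP-D3(BJ)/def2-SVP in the gas phase, in electronic energy, between the separate, relaxed molecules of the two sides. The different functional and basis set give a -14.4 kcal/mol reaction energy at ωB97M-V/def2-TZVP//B3LYP-D3(BJ)/def2-SVP in the gas phase, in electronic energy, between the separate, relaxed molecules of the two sides.

Back to the barrier, each single-point level set against the geometry's own, in the same order. Going from B3LYP-D3(BJ)/def2-SVP to B3LYP-D3(BJ)/6-31G(d)//B3LYP-D3(BJ)/def2-SVP, in electronic energy in the gas phase, moves the barrier, counted from the separated molecules, by 0.7 kcal/mol: the two values count as about the same. Going from B3LYP-D3(BJ)/def2-SVP to ωB97M-V/def2-TZVP//B3LYP-D3(BJ)/def2-SVP, in electronic energy in the gas phase, raises the barrier, counted from the separated molecules, by 4.3 kcal/mol.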